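In `Cl[C:3]#[N+:7][O-:4].O=C1C=C(F)C(=O)[CH:6]=[CH:8]1>>O=C1C=C(F)C(=O)[C@@H:6]2[O:4][N:7]=[C:3](Cl)[C@H:8]12`, chlorine sits on C3, and C6 and C8 each stand beside a carbonyl carbon. As drawn, from left to right, this step is a 1,3-dipolar cycloaddition of a nitrile oxide to an alkene.

What are the two molecules? The one on the left is a chain of three atoms, C3, N7 and O4, with chlorine on C3. C3 is triple-bonded to N7, and N7 is bonded to O4. N7 carries the formal positive charge and O4 the formal negative charge.

The one on the right is a benzoquinone carrying one fluorine: a six-membered ring with two carbonyl groups at opposite positions and two carbon-carbon double bonds. One double bond joins C6 and C8, each of which carries a hydrogen. The other has fluorine on one of its carbons and hydrogen on the other, and it stands unchanged in the product.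

Which atoms of the chain meet which ring carbons? Two bonds form: C3-C8 and O4-C6. The carbonyl carbon beside C6 is bonded to the carbon with the fluorine. The carbonyl carbon beside C8 is bonded to the ring carbon with hydrogen.

What becomes of the multiple bonds? C8-C6 drops to a single bond, and C3-N7 drops from a triple to a double bond. The formal charges on N7 and O4 are gone.

What is new in the product? A ring of five atoms, made up of C3, C8, C6, O4 and N7, shares the C8-C6 bond with the six-membered ring. C3 bears chlorine, C6 bears O4 and one hydrogen, and C8 bears C3 and one hydrogen.

On geometries from B3LYP-D3(BJ)/def2-SVP throughout: electronic energies in the gas phase, with barriers from the complex of the two partners. The two molecules first bind to a complex that lies 8.0 kcal/mol below them at B3LYP-D3(BJ)/def2-SVP; from the separated molecules the saddle point stands at 0.9 kcal/mol: the barriers here count from the complex, where the climb starts. Keep basis-set superposition in mind: with a double-zeta basis, partners that sit close use each other's basis functions, so the complex and the saddle point both come out a few kcal/mol too low relative to the separated molecules. At B3LYP-D3(BJ)/def2-SVP this step's barrier is 8.9 kcal/mol, at ωB97M-V/def2-TZVP 12.0 kcal/mol: a move by +3.1 kcal/mol. That move has a median of +2.7 kcal/mol in its class (1,474 steps computed alike) and runs from +1.7 kcal/mol to +3.5 kcal/mol in eight of ten: this step lies inside that span. What to allow for on a next step of this class computed alike: 1.0 kcal/mol around the barrier at B3LYP-D3(BJ)/def2-SVP with the class's median added, as in eight of ten or more of these steps. On this step itself 8.9 kcal/mol with the median added gives 11.6 kcal/mol, 0.4 kcal/mol from the 12.0 kcal/mol at ωB97M-V/def2-TZVP: within that allowance; taken as it is, the barrier at B3LYP-D3(BJ)/def2-SVP misses that at ωB97M-V/def2-TZVP by 3.1 kcal/mol; this step is itself among the 1,474 steps counted.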